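Question: for the rearrangement `C[N:5]([CH2:1][CH:4]=[CH2:8])[C:3](C(F)(F)F)=[CH2:2]>>C/[N:5]=[C:3](/C(F)(F)F)[CH2:2][CH2:8][CH:4]=[CH2:1]`, how high is the barrier, and what does that figure depend on?

Start with the groups as drawn in `C[N:5]([CH2:1][CH:4]=[CH2:8])[C:3](C(F)(F)F)=[CH2:2]`. N5 carries a methyl group, the allyl chain that begins at C1, and the vinylic carbon C3. C3 bears the trifluoromethyl group and is doubly bonded to the methylene C2. The allyl chain runs from C1 through C4 to the terminal methylene C8. In the product, N5 keeps its methyl group and C3 keeps its trifluoromethyl group. C2-C8 forms and N5-C1 breaks. C3-N5 rises to a double bond and C1-C4 rises to a double bond. C2-C3 drops to a single bond and C4-C8 drops to a single bond. At the transition state the reacting atoms form a ring of six atoms, a chair.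

The forecaster reasoned, probably mistakenly, that the lone pair on nitrogen weakens the bond to the allyl carbon already in the starting enamine (that lone pair conjugates with the enamine double bond instead), and it reasoned that this should ease the shift relative to an all-carbon analogue. The forecaster thought that the trifluoromethyl group would change the barrier only slightly. For the energy balance, the forecaster argued that a carbon-nitrogen single bond is exchanged for a stronger carbon-carbon one. It reasoned further, mistakenly, that the new imine should be stabilised by the neighbouring trifluoromethyl group (which tends instead to destabilise it, by withdrawing electrons from an already electron-poor carbon), so the product side was expected to be clearly the more stable.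

A convention comes before any energy: barriers are counted from the reactant at its lowest located minimum; unless something else is named they are given in electronic energy, in the gas phase, at ωB97M-V/def2-TZVP//B3LYP-D3(BJ)/def2-SVP. For this saddle point the calculation gives a barrier in electronic energy above the reactant at its lowest located minimum at ωB97M-V/def2-TZVP//B3LYP-D3(BJ)/def2-SVP in the gas phase that comes to 37.9 kcal/mol. The blind forecast of 27.0 kcal/mol for the barrier in electronic energy above the reactant at its lowest located minimum at ωB97M-V/def2-TZVP//B3LYP-D3(BJ)/def2-SVP in the gas phase was 10.9 kcal/mol too low. The balance between the two sides is a reaction energy of -6.8 kcal/mol in electronic energy between the separate, relaxed molecules of the two sides at ωB97M-V/def2-TZVP//B3LYP-D3(BJ)/def2-SVP in the gas phase. On that quantity, the blind forecast of -18.0 kcal/mol for the reaction energy in electronic energy between the separate, relaxed molecules of the two sides at ωB97M-V/def2-TZVP//B3LYP-D3(BJ)/def2-SVP in the gas phase was 11.2 kcal/mol too low.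

Now the kind of energy. Zero-point energy is the vibrational energy that a molecule retains even in its lowest vibrational state. With it included, going from electronic energy to electronic energy with zero-point energy at B3LYP-D3(BJ)/def2-SVP in the gas phase lowers the barrier, counted from the reactant at its lowest located minimum, by 1.2 kcal/mol. One step on, going from electronic energy to enthalpy at B3LYP-D3(BJ)/def2-SVP in the gas phase lowers the barrier, counted from the reactant at its lowest located minimum, by 1.7 kcal/mol. For the harmonic free energy, going from electronic energy to free energy (harmonic, 1 atm) at B3LYP-D3(BJ)/def2-SVP in the gas phase moves the barrier, counted from the reactant at its lowest located minimum, by 0.4 kcal/mol, which counts as about the same. With the low modes treated after Grimme and the standard state changed, the computed value is a barrier in free energy (low modes after Grimme, 1 M) above the reactant at its lowest located minimum at ωB97M-V/def2-TZVP//B3LYP-D3(BJ)/def2-SVP in the gas phase that comes to 37.3 kcal/mol.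

Finally the starting point of the count. Following the path back from the saddle point leads to a minimum of its own, and from there one finds a barrier in electronic energy above the minimum at the reactant end of the path at ωB97M-V/def2-TZVP//B3LYP-D3(BJ)/def2-SVP in the gas phase that comes to 36.9 kcal/mol.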